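The two dienes, `[CH2:2]=[CH:5]/[CH:6]=[CH:4]/OC` and `[CH2:2]=[CH:5]/[CH:6]=[CH:4]/C`, share one partner, `[CH2:1]=[C:7]1CC(=O)OC1=O`, a five-membered cyclic anhydride with an exocyclic methylene group. In that partner C7 is the ring carbon of the double bond, and C1 is its bare methylene end. Each diene runs from C4, which carries the varied group, through C6 and C5 to the unsubstituted methylene end C2. Two bonds form, C2-C7 and C4-C1, closing a new six-membered ring, while C5-C6 rises to a double bond. The one change, methoxy for methyl, stands directly on C4, an atom that gains a bond.

From these structures the forecaster reasoned that the oxygen lone pair of the methoxy group would raise the highest filled orbital of the diene. It reasoned that this orbital would then lie closer to the empty orbital of the alkene. The forecaster judged that the methyl group would give a smaller version of the same effect. The forecaster expected the methoxy member to have the lower barrier by a clear margin.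

Energies are given in electronic energy at ωB97M-V/def2-TZVP//B3LYP-D3(BJ)/def2-SVP in the gas phase, unless something else is named, and a barrier is counted from the separated molecules. The blind forecast that the methoxy member would have the lower barrier does not hold: the barrier in electronic energy above the separated molecules at ωB97M-V/def2-TZVP//B3LYP-D3(BJ)/def2-SVP in the gas phase for the methoxy member, 17.9 kcal/mol, is higher than that for the methyl member, 16.6 kcal/mol. On the size of the gap, the blind forecast of 3.5 kcal/mol for the gap by which the methoxy member would lie below the other, both barriers taken in electronic energy above the separated molecules at ωB97M-V/def2-TZVP//B3LYP-D3(BJ)/def2-SVP in the gas phase, came out 4.8 kcal/mol too large. The barrier in electronic energy above the separated molecules at ωB97M-V/def2-TZVP//B3LYP-D3(BJ)/def2-SVP in the gas phase of the methoxy member lies 1.3 kcal/mol above that of the methyl member.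

The transition states come next, and the charges are IAO charges and the bond orders are of Wiberg's kind, in the IAO basis, at B3LYP-D3(BJ)/def2-SVP. In each member the reacting atoms form a ring of six atoms, on the endo path. The transition state is early in both members.

The group stands on C4. The next bond to ask about is C4-C1, the one that C4 gains. The two members are about the same in the share of its change in bond order that C4-C1 has made, the charge on C2 and the charge on C7, all at the transition state. The other new bond, at the unsubstituted end of the diene, is C2-C7. For this bond, the share of its change in bond order that C2-C7 has made at the transition state of the methyl member, 26%, is smaller than that at the transition state of the methoxy member, 33%. Within the methyl member, at the transition state of the methyl member, C2-C7 is less advanced than C4-C1.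

The two atoms of the new C4-C1 bond can then be taken in turn. At the substituted carbon, the charge on C4 at the transition state of the methyl member, -0.08 e, is more negative than that at the transition state of the methoxy member, 0.10 e. At its alkene partner, the charge on C1 at the transition state of the methyl member, -0.25 e, is more positive than that at the transition state of the methoxy member, -0.28 e.

The step ends at `CO[C@@H:4]1[CH:6]=[CH:5][CH2:2][C@@:7]2(CC(=O)OC2=O)[CH2:1]1` for the methoxy member and at `C[C@H:4]1[CH:6]=[CH:5][CH2:2][C@:7]2(CC(=O)OC2=O)[CH2:1]1` for the methyl member, with C2-C5, C6-C4 and C7-C1 each drawn as a single bond. For the whole step, the reaction energy in electronic energy between the separate, relaxed molecules of the two sides at ωB97M-V/def2-TZVP//B3LYP-D3(BJ)/def2-SVP in the gas phase for the methyl member, -46.5 kcal/mol, is lower than that for the methoxy member, -41.8 kcal/mol.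

The two members also have a second pair of barriers, from the calculation that supplied the geometries: the barrier in electronic energy above the separated molecules at B3LYP-D3(BJ)/def2-SVP in the gas phase for the methyl member, 10.0 kcal/mol, is lower than that for the methoxy member, 11.5 kcal/mol.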